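Question: how many numbers can the barrier of one saddle point carry, and what does each of them count?

Answer: the step in question is `C=C[N:9]=[N+:6]=[N-:1].C[C:2](C1CCCC1)=[CH2:4]>>C=C[N:9]1[N:6]=[N:1][C@@:2](C)(C2CCCC2)[CH2:4]1`. On the azide, N9 carries a vinyl group and N1 is the bare terminal nitrogen, with N6 between them. On the alkene, C2 carries a methyl group and a cyclopentyl ring, while C4 is a plain methylene end. N9-C4 forms and N1-C2 forms, and the product drawn has a new ring of five atoms. C4-C2 drops to a single bond, and N9-N6 drops to a single bond.

As drawn, from left to right, this step is a 1,3-dipolar cycloaddition of an azide to an alkene.

How high is the climb to the saddle point? Which kind of energy carries the number, and what happens to it when the zero moves?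

The level is ωB97M-V/def2-TZVP//B3LYP-D3(BJ)/def2-SVP in the gas phase, the energies are given in electronic energy and a barrier is counted from the separated molecules, unless something else is named. The ladder of energies starts at a 21.0 kcal/mol barrier above the separated molecules, in electronic energy at ωB97M-V/def2-TZVP//B3LYP-D3(BJ)/def2-SVP in the gas phase. The next rung holds a 21.9 kcal/mol barrier above the separated molecules, in electronic energy with zero-point energy at ωB97M-V/def2-TZVP//B3LYP-D3(BJ)/def2-SVP in the gas phase.

The enthalpy of activation is the difference in enthalpy between the saddle point and the starting molecules. For this quantity the calculation has a 21.4 kcal/mol barrier above the separated molecules, in enthalpy at ωB97M-V/def2-TZVP//B3LYP-D3(BJ)/def2-SVP in the gas phase.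

Free energy is the next rung, and here the step carries a 34.6 kcal/mol barrier above the separated molecules, in free energy (harmonic, 1 atm) at ωB97M-V/def2-TZVP//B3LYP-D3(BJ)/def2-SVP in the gas phase. A different treatment of the low modes gives a 35.4 kcal/mol barrier above the separated molecules, in free energy (low modes after Grimme, 1 atm) at ωB97M-V/def2-TZVP//B3LYP-D3(BJ)/def2-SVP in the gas phase. The standard state is the remaining setting on this ladder. With the harmonic treatment, the molar standard state gives a 32.7 kcal/mol barrier above the separated molecules, in free energy (harmonic, 1 M) at ωB97M-V/def2-TZVP//B3LYP-D3(BJ)/def2-SVP in the gas phase. With the low modes treated after Grimme, it gives a 33.5 kcal/mol barrier above the separated molecules, in free energy (low modes after Grimme, 1 M) at ωB97M-V/def2-TZVP//B3LYP-D3(BJ)/def2-SVP in the gas phase.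

From where is the barrier counted? With a second zero for the same saddle point, the bare electronic energy gives a 24.3 kcal/mol barrier above the complex of the two partners, in electronic energy at ωB97M-V/def2-TZVP//B3LYP-D3(BJ)/def2-SVP in the gas phase. The same zero carries a 27.0 kcal/mol barrier above the complex of the two partners, in free energy (harmonic, 1 atm) at ωB97M-V/def2-TZVP//B3LYP-D3(BJ)/def2-SVP in the gas phase. Counted from the complex of the two partners the barrier in electronic energy at B3LYP-D3(BJ)/def2-SVP in the gas phase is 4.7 kcal/mol higher than counted from the separated molecules. The depth of the complex is no sharp number here: in a double-zeta basis close partners borrow each other's basis functions, and that lowers both the complex and the transition state by a few kcal/mol against the separated molecules.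

Where does the step lead? The step has a reaction energy of -24.8 kcal/mol between the minima at the two ends of the path, in electronic energy at B3LYP-D3(BJ)/def2-SVP in the gas phase. The calculation also finds a reaction energy of -29.0 kcal/mol between the minima at the two ends of the path, in electronic energy at ωB97M-V/def2-TZVP//B3LYP-D3(BJ)/def2-SVP in the gas phase.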